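`C[Si](C)(C)[C@:4]12[CH:9]=[CH:8][C@H:6]([O:1][C:5]1=O)[C:2](Br)=[CH:10]2>>C[Si](C)(C)[c:4]1[cH:9][cH:8][cH:6][c:2](Br)[cH:10]1.O=[C:5]=[O:1]`

`O=[C:5]1[O:1][C@@H:6]2[CH:8]=[CH:9][C@@:4]1(C(F)(F)F)[CH:10]=[C:2]2Br>>O=[C:5]=[O:1].FC(F)(F)[c:4]1[cH:9][cH:8][cH:6][c:2](Br)[cH:10]1`

The pair shown is made of two reactions of a single class: from left to right as drawn, a retro-Diels-Alder loss of carbon dioxide from the bicyclic adduct of a 2-pyrone and an alkyne each time.

The single change between the two structures is the group on C4: the trimethylsilyl member carries a trimethylsilyl group there, the trifluoromethyl member a trifluoromethyl group. On the left-hand side of each reaction stands one bicyclic molecule, a cyclic ester whose bridgeheads C4 and C6 are linked by three bridges of two atoms each: C5 with O1, C9 with C8, and C10 with C2. On the right-hand side stand two separate molecules: carbon dioxide, which holds C5 and O1, and a benzene ring made of C4, C9, C8, C6, C2 and C10. In both members two bonds break, C4-C5 and C6-O1, and no bond joins atoms that were unbonded on the left. O1-C5 rises to a double bond. C4-C9, C4-C10, C8-C6 and C6-C2 gain double-bond character, while C9-C8 and C10-C2, drawn double on the left, become bonds of the benzene ring. The changed group stands directly on C4, an atom of the breaking bond C4-C5, on the left-hand side; the other breaking bond, C6-O1, lies at the opposite bridgehead. On the right-hand side the same group stands on C4 as a ring carbon, with C5 no longer attached.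

A difference of 1.0 kcal/mol or less is too close to call; above that, the lower reaction energy is the more negative or less positive one; structures are not part of the comparison: reactants and products are those of B3LYP-D3(BJ)/def2-SVP, and so are the harmonic frequencies; both reaction energies are defined alike: the difference between the separate, relaxed molecules of the two sides, with the left-hand side subtracted; the reaction energies compared come from the single level B3LYP-D3(BJ)/def2-SVP, for the gas phase; the conditions behind a free energy are an ideal gas at 1 atm for each molecule, and 298.15 K; two product molecules have more free motion than the one reactant had, and only the free energy counts that gain of entropy.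

The reaction energies in electronic energy are -47.9 kcal/mol (the trimethylsilyl member) and -50.7 kcal/mol (the trifluoromethyl member); the difference comes to 2.8 kcal/mol, and the lower value belongs to the trifluoromethyl member.

Taken in free energy, the reaction energy is -61.9 kcal/mol in the trimethylsilyl member's case and -65.0 kcal/mol in the trifluoromethyl member's: the trifluoromethyl member is lower in reaction energy by 3.1 kcal/mol.

Subtracting the trimethylsilyl member's reaction energy from the trifluoromethyl member's gives the energy of a formal exchange: the trifluoromethyl member's reaction forwards, the trimethylsilyl member's backwards.

From electronic energy to free energy, -14.0 kcal/mol is the shift of the trimethylsilyl member's reaction energy and -14.3 kcal/mol that of the trifluoromethyl member's; the difference reads -2.8 kcal/mol in electronic energy and -3.1 kcal/mol in free energy and so changes by 0.3 kcal/mol.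

For this class the count runs over 326 pairs, which draw on 245 reactions: this change of the kind of energy shifts a reaction energy by 13.4 kcal/mol and the difference within a pair by 0.4 kcal/mol, median sizes; in eight pairs out of ten the difference changes by at most 0.8 kcal/mol; ranking is possible in electronic energy for 247 pairs: in free energy the ranking comes out the same in 213, opposite in none, too close to call in 34; this pair was itself counted.

Looking ahead to the next pair of this class, the difference in electronic energy serves as the estimate in free energy, to within 0.8 kcal/mol eight times out of ten; the ranking is kept in 213 of 247 ranked pairs; single reaction energies are shifted at least twice as much, 13.4 kcal/mol against 0.4 kcal/mol in the median; the accuracy of the harmonic treatment is not what these counts test.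

The rule, applied to this pair, misses by 0.3 kcal/mol, within the 0.8 kcal/mol allowed; the trifluoromethyl member stays the lower member, in electronic energy and in free energy.

How often such an estimate holds was counted on some computed cases of the class; for further cases it may hold less often.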